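The bonds to be made and broken, each named by its atom labels, are read from the reaction as drawn: `[H]/[N:9]=[C:2](/C)O.C[CH:1](C)[CH3:7]>>C[C:1](C)=[CH2:7].C[CH:2](O)[NH2:9]`. Sorted by what happens to the bonds, this step stands with steps that start from two molecules, from a public data set, recomputed at one level, in which likewise a carbon-hydrogen bond forms, a hydrogen-nitrogen bond forms, two carbon-hydrogen bonds break, a carbon-carbon single bond becomes a double bond and a carbon-nitrogen double bond becomes a single bond. Of a structure only the changing bonds, and which of them have an atom in common, decide on membership; 9 non-hydrogen atoms is the largest member's size. Two bonds have to be made, C2-H1 and N9-H7, and two have to be broken, H1-C1 and H7-C7. C1-C7 rises to a double bond and C2-N9 drops to a single bond. The molecule `[H]/[N:9]=[C:2](/C)O` holds the carbon-nitrogen double bond: C2 carries a methyl group and a hydroxyl group, and N9 carries one hydrogen. The molecule `C[CH:1](C)[CH3:7]` is isobutane: C1 is its central carbon, with H1 and two methyl groups beside C7, and C7 is a third methyl carbon, of whose three hydrogens H7 is one. At the saddle point the reacting atoms C1, H1, C2, N9, H7 and C7 form a ring of six atoms. The products are `[CH2:7]=[C:1](C)C`, isobutene, in which C1 now bears no hydrogen and C7 bears two, and `C[CH:2]([NH2:9])O`, in which C2 now bears the former H1 and N9 bears two hydrogens, the former H7 among them. B3LYP-D3(BJ)/def2-SVP, gas phase, for energies, geometries and harmonic frequencies alike; in this class two molecules meet at the saddle point, and both barriers count from the separated molecules. At absolute zero the vibrations still hold energy, the zero-point energy; its change up to the saddle point corrects the electronic barrier. -3.7 kcal/mol: that is the correction of this step, whose barrier is 50.5 kcal/mol in electronic energy and 46.8 kcal/mol with zero-point energy. Four in five of 43 counted steps of the class show a correction from -3.8 kcal/mol to -2.5 kcal/mol, median -3.1 kcal/mol; this step's correction lies inside that range. With 3.1 kcal/mol taken off, the electronic barrier met the barrier with zero-point energy within 0.7 kcal/mol in at least four of five counted steps; the same serves for a further step of the class. What the median correction gives here, 47.4 kcal/mol, misses the computed 46.8 kcal/mol by 0.6 kcal/mol: inside the margin.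

How often such an estimate holds was counted on some computed cases of the class; for further cases it may hold less often.

With the geometries unchanged, a better level, ωB97M-V/def2-TZVP, gives this step an electronic barrier of 59.9 kcal/mol.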